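`C[N+:3]([B-:7](F)(F)[CH2:5][C:9](c1ccc(C#N)cc1)=[CH2:1])=[CH2:6]`

One bond to make, C1-C6, and one to break, C5-B7, in `C[N+:3]([B-:7](F)(F)[CH2:5][C:9](c1ccc(C#N)cc1)=[CH2:1])=[CH2:6]>>C[N:3]([B:7](F)F)[CH2:6][CH2:1][C:9](c1ccc(C#N)cc1)=[CH2:5]`. As drawn, from left to right, this step is a transfer of the allyl group from boron to the imine carbon within the adduct of an allylborane with an imine, over a ring of six, giving an aminoborane. Left side, `[CH2:1]=[C:9]([CH2:5][B-:7](F)(F)[N+:3](=[CH2:6])C)c1ccc(C#N)cc1`: a single molecule with a formal positive charge on N3 and a formal negative charge on B7, and the B7-N3 bond joins the imine part to the borane part. N3 carries a methyl group and is drawn double to C6, a methylene carbon. B7 carries two fluorines and the allyl chain, attached through the methylene carbon C5. Along that chain, C5 is bonded to C9 and C9 is drawn double to C1, a methylene end. C9 also carries an aryl ring with a cyano group para to it. Right side, `[CH2:5]=[C:9]([CH2:1][CH2:6][N:3](C)[B:7](F)F)c1ccc(C#N)cc1`: again a single molecule, now with no formal charges. C1 sits between C6 and C9, and C5 is the methylene end of the chain. Three drawn bonds change their order: N3-C6 drops to a single bond, C1-C9 drops to a single bond, and C9-C5 rises to a double bond. The ring of six at the transition state runs through C1, C9, C5, B7, N3 and C6, and in the calculation it is a boat: these atoms lie roughly as in the boat form of cyclohexane, not as in its chair form. Everything here is at B3LYP-D3(BJ)/def2-SVP in the gas phase, the geometries and harmonic frequencies too; throughout this class one molecule becomes another; a reaction energy here is the product side's energy less the reactant side's, taken between the reactant and the product, each at its lowest located minimum; each species counts as an ideal gas at 1 atm, 298.15 K; what is called the entropy term is minus the temperature times the change of entropy: plus where entropy is lost, minus where it is gained. This step has an electronic reaction energy of -23.9 kcal/mol; in free energy it stands at -21.8 kcal/mol: a correction of +2.1 kcal/mol. By itself the entropy term is +0.4 kcal/mol: no molecule is gained or lost, so almost none of the free motion becomes vibration, or vibration free motion; the rest of the correction, +1.7 kcal/mol, is zero-point energy and thermal enthalpy. Leaving the class aside and counting all 17,607 computed steps in which one molecule becomes another, none larger than 26 non-hydrogen atoms, the correction has a median of +0.1 kcal/mol, and four in five lie between -1.6 kcal/mol and +3.1 kcal/mol; where no class is known, the rule by the count of molecules adds nothing to the electronic reaction energy; keep a margin of 3.0 kcal/mol. In this one class 192 steps are counted: median correction +1.5 kcal/mol, four fifths of them between +0.5 kcal/mol and +2.6 kcal/mol; this step lies inside that range. The class's own rule puts the reaction energy in free energy of a further step of the class at its electronic reaction energy plus 1.5 kcal/mol, margin 1.1 kcal/mol, and at least four in five of the counted corrections lie that near the median; what the margin covers is the correction's spread, not the error of a reaction energy; a class whose margin is over half of its median (1.1 kcal/mol on 1.5 kcal/mol) settles the correction's sign in four cases of five and leaves its size between +0.5 kcal/mol and +2.6 kcal/mol: the sign carries over, the amount does not. Here the rule by the count of molecules leaves -23.9 kcal/mol as it stands, and the calculation gives -21.8 kcal/mol: a gap of 2.1 kcal/mol, inside that rule's margin of 3.0 kcal/mol. By the class's median, -23.9 kcal/mol plus 1.5 kcal/mol, the estimate for this step is -22.4 kcal/mol: a gap of 0.6 kcal/mol to the computed -21.8 kcal/mol, inside the class's margin of 1.1 kcal/mol; the nearer estimate is the class's.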